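Reading the drawing: an amino group sits directly on each carbon-carbon double bond, and one of the two alkenes also carries a methyl group, in `C/[CH:8]=[CH:1]\N.C=[CH:7][NH2:6]>>C=[CH:7][C@@H:1](N)[C@@H:8](C)[NH2:6]`. This step is classed by the bonds that change in it: a carbon-carbon bond forms, a carbon-nitrogen bond forms, a carbon-nitrogen bond breaks and a carbon-carbon double bond becomes a single bond; the other members are steps that start from two molecules, taken from a public data set and computed anew, that share this pattern. The class takes in which changing bonds share an atom and leaves out all else in a structure; in size the members go up to 10 non-hydrogen atoms.

Now the atoms of this step. One molecule is propenylamine: C1 carries an unlabelled amino group and one hydrogen, C8 carries a methyl group and one hydrogen, and the drawing puts the amino and methyl groups on the same side of the C1-C8 double bond. Its partner is vinylamine: C7 carries the amino nitrogen N6, with its two hydrogens, plus one hydrogen of its own and a terminal methylene. Both molecules are primary enamines. In this step C1-C7 forms as a new carbon-carbon bond, C8-N6 forms as a new carbon-nitrogen bond, N6-C7 breaks, and C1-C8 drops to a single bond. At the saddle point the reacting atoms C1, C7, N6 and C8 form a ring of four atoms. New in the product: C1 bears a vinyl group through C7 beside its amino group and hydrogen, and C8 bears N6 as an amino group beside its methyl group and hydrogen. Both C1 and C8 are stereocentres as drawn.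

Barriers from the separated molecules, in electronic energy, in the gas phase, on geometries optimised at B3LYP-D3(BJ)/def2-SVP. From M06-2X/def2-TZVP to ωB97M-V/def2-TZVP this step's barrier goes from 63.8 kcal/mol to 63.2 kcal/mol: by -0.6 kcal/mol. In its class, 217 steps computed alike, the same change comes to -0.9 kcal/mol in the median and to between -2.0 kcal/mol and +0.2 kcal/mol in eight of ten: this step lies inside that span. A median move of -0.9 kcal/mol is less than the scatter around it: the allowance counts for more than the median; what carries over to a next step computed alike is the barrier at M06-2X/def2-TZVP plus the class's median, with an allowance of 1.1 kcal/mol, as an estimate of the barrier at ωB97M-V/def2-TZVP: the sum lay that near in eight of ten or more of the steps counted. Taken as it is, this step's barrier at M06-2X/def2-TZVP misses the one at ωB97M-V/def2-TZVP by 0.6 kcal/mol; the class's median added gives a sum of 62.9 kcal/mol, 0.3 kcal/mol away: within the allowance. This step is itself among the 217 steps counted.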